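How high is the barrier of the step `[N-:8]=[N+:3]=[O:4].COC(OC)[C:5](C)=[CH2:2]>>COC(OC)[C@:5]1(C)[N:8]=[N:3][O:4][CH2:2]1`, and how far does that number differ from one level of theory to the next when the structures stay the same?

At the saddle point the reacting atoms form a ring of five atoms, running O4, N3, N8, C5, C2 and back to O4. O4 is the oxygen end of the three-atom chain, N8 is its nitrogen end, and N3 stands in the middle. On the alkene, C2 is the methylene end, and C5 carries a methyl group and the carbon with the two methoxy groups. O4-C2 forms at one side of the ring and N8-C5 forms at the other. C2-C5 drops to a single bond, and O4-N3 drops to a single bond. In the product as drawn, N8 and N3 are joined by a double bond. As drawn, from left to right, this step is a 1,3-dipolar cycloaddition of nitrous oxide to an alkene.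

Two quantities are open. How high does the saddle point lie above the separated molecules, and where does the product lie against them? What does each come to at the level of the optimisation, and what at each other level?

The saddle point and the minima on both sides were optimised at B3LYP-D3(BJ)/def2-SVP, and every other level here is a single point on those structures. Here the level is B3LYP-D3(BJ)/def2-SVP in the gas phase, energies are told in electronic energy and a barrier is measured from the separated molecules, save where something else is named. For the saddle point, the calculation finds a 22.8 kcal/mol barrier in electronic energy above the separated molecules at B3LYP-D3(BJ)/def2-SVP in the gas phase. The step as a whole has a reaction energy that comes to -9.3 kcal/mol in electronic energy between the separate, relaxed molecules of the two sides at B3LYP-D3(BJ)/def2-SVP in the gas phase.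

The first comparison keeps the basis set and leaves out the dispersion term. This single point yields a 28.6 kcal/mol barrier in electronic energy above the separated molecules at B3LYP/def2-SVP//B3LYP-D3(BJ)/def2-SVP in the gas phase. The two sides then show a reaction energy that comes to -4.7 kcal/mol in electronic energy between the separate, relaxed molecules of the two sides at B3LYP/def2-SVP//B3LYP-D3(BJ)/def2-SVP in the gas phase. As for the dispersion term itself, at B3LYP-D3(BJ)/def2-SVP, in electronic energy, the D3(BJ) dispersion term lowers the barrier, counted from the separated molecules, by 5.8 kcal/mol.

Next comes a change of basis set alone. The saddle point now carries a 20.8 kcal/mol barrier in electronic energy above the separated molecules at B3LYP-D3(BJ)/6-31G(d)//B3LYP-D3(BJ)/def2-SVP in the gas phase. For the two sides the calculation has a reaction energy that comes to -13.1 kcal/mol in electronic energy between the separate, relaxed molecules of the two sides at B3LYP-D3(BJ)/6-31G(d)//B3LYP-D3(BJ)/def2-SVP in the gas phase. Set beside the level of the optimisation, from B3LYP-D3(BJ)/def2-SVP to B3LYP-D3(BJ)/6-31G(d)//B3LYP-D3(BJ)/def2-SVP the barrier, counted from the separated molecules, falls by 2.0 kcal/mol; both barriers are in electronic energy in the gas phase.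

What does a different functional with a different basis set give? The first of these single points gives the step a 26.1 kcal/mol barrier in electronic energy above the separated molecules at PBE0-D3(BJ)/def2-TZVP//B3LYP-D3(BJ)/def2-SVP in the gas phase. Its two sides show a reaction energy that comes to -11.4 kcal/mol in electronic energy between the separate, relaxed molecules of the two sides at PBE0-D3(BJ)/def2-TZVP//B3LYP-D3(BJ)/def2-SVP in the gas phase. Against the level of the optimisation, from B3LYP-D3(BJ)/def2-SVP to PBE0-D3(BJ)/def2-TZVP//B3LYP-D3(BJ)/def2-SVP the barrier, counted from the separated molecules, rises by 3.3 kcal/mol; both barriers are in electronic energy in the gas phase.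

Last comes one more single point, and the same saddle point carries a 27.8 kcal/mol barrier in electronic energy above the separated molecules at ωB97X-D/6-311+G(d,p)//B3LYP-D3(BJ)/def2-SVP in the gas phase. The two sides come out with a reaction energy that comes to -11.9 kcal/mol in electronic energy between the separate, relaxed molecules of the two sides at ωB97X-D/6-311+G(d,p)//B3LYP-D3(BJ)/def2-SVP in the gas phase. Beside the level of the optimisation, from B3LYP-D3(BJ)/def2-SVP to ωB97X-D/6-311+G(d,p)//B3LYP-D3(BJ)/def2-SVP the barrier, counted from the separated molecules, rises by 5.0 kcal/mol; both barriers are in electronic energy in the gas phase.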